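How far apart do the two calculations put the barrier of this step, and what do I allow for on a next step of its class?

Let us begin with what sits on the reacting atoms in the drawing: `C[C@:2]1([CH:8]=O)[CH:6]=[CH:7][CH:1]=[C:9]1c1ccccc1F>>C[C:2]1=[C:9](c2ccccc2F)[CH:1]=[CH:7][C@@H:6]1[CH:8]=O`. The step drawn here, read from left to right, is a [1,5]-sigmatropic shift of an acyl group around a cyclopentadiene ring. In the reactant the ring has five carbons: C2, C6, C7, C1 and C9. C2 is its one saturated carbon and a stereocentre as drawn; it bears a methyl group and the formyl group, whose carbon is C8, and it is bonded to C6 and C9 in the ring. C6 bears one hydrogen and is joined to C7 by a double bond. On the other side, C9 carries the fluorophenyl group, with the fluorine on an ortho carbon of that benzene ring, and C9 is joined to C1 by a double bond. C7 and C1 each bear one hydrogen, and the single bond C7-C1 links the two double bonds of the diene.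

Now compare the two drawings. The C8-C2 bond breaks and the C8-C6 bond forms. Four ring bonds change their order in the same step: C2-C9 rises to a double bond, C7-C1 rises to a double bond, C6-C7 drops to a single bond and C1-C9 drops to a single bond. The methyl group stays on C2, the fluorophenyl group stays on C9, and the formyl group keeps its carbon-oxygen double bond. New in the product, `C[C:2]1=[C:9](c2ccccc2F)[CH:1]=[CH:7][C@@H:6]1[CH:8]=O`, is a diene with its double bonds at C2-C9 and C7-C1, and C6 is now the saturated ring carbon, a stereocentre bearing hydrogen and the formyl group.

The geometries come from B3LYP-D3(BJ)/def2-SVP; the barriers, electronic energies in the gas phase, count from the reactant at its lowest located minimum. +1.8 kcal/mol: by so much this step's barrier moves from B3LYP-D3(BJ)/def2-SVP, 26.0 kcal/mol, to ωB97M-V/def2-TZVP, 27.8 kcal/mol. Of its class 136 steps are computed alike: for them that move has a median of +2.2 kcal/mol, and eight of ten lie between 0.0 kcal/mol and +3.3 kcal/mol: this step lies inside that span. What to allow for on a next step of this class computed alike: 2.2 kcal/mol around the barrier at B3LYP-D3(BJ)/def2-SVP with the class's median added, as in eight of ten or more of these steps. On this step itself 26.0 kcal/mol with the median added gives 28.2 kcal/mol, 0.4 kcal/mol from the 27.8 kcal/mol at ωB97M-V/def2-TZVP: within that allowance; taken as it is, the barrier at B3LYP-D3(BJ)/def2-SVP misses that at ωB97M-V/def2-TZVP by 1.8 kcal/mol; this step is itself among the 136 steps counted.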